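Start with the groups around the reacting atoms, in the reaction as drawn: `CCc1ccc(/[N:1]=[CH:8]/[C:3](C)=[N+:7]=[N-:9])cc1>>CCc1ccc(-[n:1]2[cH:8][c:3](C)[n:7][n:9]2)cc1`. As drawn, from left to right, this step is a ring closure of an alpha-diazoimine to a 1,2,3-triazole. What do you find on the left? N1 carries a phenyl ring, and that ring bears an ethyl group para to N1. N1 is double-bonded to C8, and C8 carries one hydrogen. C8 is joined by a single bond to C3, which carries a methyl group. C3 is also the carbon of the diazo group: it is double-bonded to N7, the nitrogen with the formal positive charge, and N7 is double-bonded to the end nitrogen N9, which has the formal negative charge. Which atoms have to meet? Count along the chain from N9 and you pass N7, C3 and C8 to reach N1, four bonds away. N1-N9 forms, and that closes the chain. What happens to the bonds in between? N1-C8 and C3-N7 each drop to a single bond, and C8-C3 rises to a double bond. What is new on the right? You now have a five-membered ring of three nitrogens and two carbons. N1 has three neighbours, the phenyl ring, C8 and N9, and the formal charges on N7 and N9 are gone. Both barriers count from the minimum at the reactant end of the path, at B3LYP-D3(BJ)/def2-SVP, with geometries and harmonic frequencies of that level, as an ideal gas at 298.15 K and 1 atm; in this class one molecule passes through the saddle point. A free energy of activation holds more than the electronic barrier: the changes in zero-point energy and thermal enthalpy, and the entropy change times minus the temperature. This step's barrier is 6.6 kcal/mol in electronic energy and 7.5 kcal/mol in free energy: a correction of +0.9 kcal/mol. The entropy term alone comes to +1.8 kcal/mol: a single molecule keeps its translation and nearly all its rotation on the way to the saddle point. Four in five of 38 counted steps of the class show a correction from +0.2 kcal/mol to +1.1 kcal/mol, median +0.8 kcal/mol; this step's correction lies inside that range. With 0.8 kcal/mol added, the electronic barrier met the barrier in free energy within 0.6 kcal/mol in at least four of five counted steps; the same serves for a further step of the class. On this step the rule predicts 7.4 kcal/mol, the calculation finds 7.5 kcal/mol, 0.1 kcal/mol away, inside the margin.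

How often such an estimate holds was counted on some computed cases of the class; for further cases it may hold less often.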